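Notes for later, one step, drawn as `C1(NC[C:7]#[CH:2])=CC(=O)c2c(ccc(O)c2C1=O)O.Fc1ccc(C[N:8]=[N+:5]=[N-:6])cc1>>N(C[c:7]1[cH:2][n:8]([n:5][n:6]1)Cc1ccc(cc1)F)C1C(=O)c2c(O)ccc(O)c2C(=O)C=1`.

On first sight of the structures the forecaster thought that the alkyne was unactivated. It reasoned that the methylene group would insulate the alkyne from the quinone and its nitrogen. It judged that the fluorobenzyl group would be cut off from the azide in the same manner and would behave almost like a simple alkyl azide. The forecaster had the structures, the changing bonds, the method and the questions, and no number.

Reading the drawing myself: C2 is the terminal alkyne carbon with its hydrogen, and C7 carries the methylene group on the amino nitrogen. N8 carries the benzyl methylene, N6 is the terminal azide nitrogen, and N5 sits between them. In the product, C2-N8 and C7-N6 close the ring.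

Now the height. The forecaster expected a barrier like that of an unactivated alkyl azide adding to a propargyl derivative. It reasoned that the main cost would be bending azide and alkyne out of their linear shapes. That cost should be only partly repaid by early orbital interaction. The forecaster also reasoned that contacts with the large quinone would be partly lost at the saddle point, adding a little to the barrier.

Next, the shape. The forecaster expected a concerted but uneven transition state. It argued that C2-N8 should be the shorter bond there, since the bond to the terminal nitrogen would develop later as the dipole bends. It reasoned that the unsubstituted carbon C2 would reinforce this asymmetry. It expected C7-N6, at the substituted carbon, to stay longer.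

The drawing shows a cycloaddition of an azide to a terminal alkyne that gives the 1,4-triazole.

The source of the geometries and energies is OrbMol v2, which is a neural network potential. The potential imitates ωB97M-V with def2-TZVPD. Energies and geometries both carry a correction from a small network taught on related steps at the potential's target DFT level.

The zero is the two partners' complex, in gas-phase electronic energy.

The step comes with an energy of reaction of -69.2 kcal/mol from the first minimum to the last. The calculation finds a 24.5 kcal/mol barrier, and the blind guess of 24.0 kcal/mol for the barrier lies 0.5 kcal/mol under the calculated value. The start is one located arrangement of the partners, in one conformer, which need not be the lowest.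

On to the bonds. For scale, the finished ring shows a C2-N8 length of 1.35 Å at the product end, with C7-N6 of length 1.36 Å at the product end of the path.

Bond orders (Wiberg) and charges are from GFN2-xTB.

The saddle point has a C2-N8 bond order of 0.27 at the transition state, with a C7-N6 bond order of 0.26. The alkyne and azide bonds there show a C2-C7 bond order of 2.58, an N8-N5 bond order of 1.47 and an N5-N6 bond order of 2.08.

Then the distances at that same saddle point. The optimised structure has C2-N8 of length 2.10 Å in the transition state, and the forecast of 2.03 Å for C2-N8 is 0.07 Å shorter than the calculated value. For the other new bond the computation gives C7-N6 at 2.17 Å at the saddle point. The guess of 2.24 Å for C7-N6 is 0.07 Å longer than the calculated value.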